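In `C/[N:5]=[N:7]/[N:4]=[O:8]` a methyl group sits on N5, which is doubly bonded to N7. N7 carries a single bond to N4, and N4 is doubly bonded to the terminal oxygen O8. The four reacting atoms thus make an open chain that runs N5, N7, N4, O8, with the methyl group at one end and a bare oxygen at the other. In the product `C[n:5]1[n:4]2[o:8][n:7]21` the bond N7-O8 forms and the bond N4-N5 forms. As drawn, N4-O8 drops to a single bond and N7-N5 drops to a single bond as well. The product therefore holds two three-membered rings that share the bond between N4 and N7: one made of N5, N4 and N7, the other of N4, O8 and N7. The methyl group stays on N5 throughout. At the saddle point the reacting atoms form a ring of four atoms.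

The saddle point and the minima on both sides of it were optimised at one level, and every other level enters as a single-point energy on those structures. How high is the barrier to this double ring closure, and how far does the number differ from one level to the next? For the convention, the level is B3LYP-D3(BJ)/def2-SVP in the gas phase and the energies are given in electronic energy, unless something else is named; a barrier is counted from the minimum at the reactant end of the path.

The dispersion term is taken by itself to begin with: at B3LYP-D3(BJ)/def2-SVP, in electronic energy, the D3(BJ) dispersion term moves the barrier, counted from the minimum at the reactant end of the path, by 0.2 kcal/mol, which counts as about the same. Next comes a change of both functional and basis set: going from B3LYP-D3(BJ)/def2-SVP to M06-2X/def2-TZVP//B3LYP-D3(BJ)/def2-SVP, in electronic energy in the gas phase, raises the barrier, counted from the minimum at the reactant end of the path, by 3.1 kcal/mol. For the remaining level, going from B3LYP-D3(BJ)/def2-SVP to ωB97M-V/def2-TZVP//B3LYP-D3(BJ)/def2-SVP, in electronic energy in the gas phase, moves the barrier, counted from the minimum at the reactant end of the path, by 1.0 kcal/mol, which counts as about the same.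

The barriers themselves come in the same order of levels. The geometry's own level yields a barrier of 82.5 kcal/mol in electronic energy above the minimum at the reactant end of the path at B3LYP-D3(BJ)/def2-SVP in the gas phase. With the dispersion term left out, the calculation finds a barrier of 82.3 kcal/mol in electronic energy above the minimum at the reactant end of the path at B3LYP/def2-SVP//B3LYP-D3(BJ)/def2-SVP in the gas phase. The second single point has a barrier of 85.5 kcal/mol in electronic energy above the minimum at the reactant end of the path at M06-2X/def2-TZVP//B3LYP-D3(BJ)/def2-SVP in the gas phase. The third single point comes out as a barrier of 83.4 kcal/mol in electronic energy above the minimum at the reactant end of the path at ωB97M-V/def2-TZVP//B3LYP-D3(BJ)/def2-SVP in the gas phase.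

What does the product minimum cost relative to the open chain? The geometry's own level puts it at a 68.7 kcal/mol reaction energy in electronic energy between the minima at the two ends of the path at B3LYP-D3(BJ)/def2-SVP in the gas phase. The same structures evaluated with the dispersion term left out have a 68.6 kcal/mol reaction energy in electronic energy between the minima at the two ends of the path at B3LYP/def2-SVP//B3LYP-D3(BJ)/def2-SVP in the gas phase. The second single point assigns a 59.5 kcal/mol reaction energy in electronic energy between the minima at the two ends of the path at M06-2X/def2-TZVP//B3LYP-D3(BJ)/def2-SVP in the gas phase. The third single point closes the series with a 61.4 kcal/mol reaction energy in electronic energy between the minima at the two ends of the path at ωB97M-V/def2-TZVP//B3LYP-D3(BJ)/def2-SVP in the gas phase.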